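The structures in `C[C-:5]([CH:3]=[CH2:9])[N+:8](C)=[CH2:6]>>C[C:5]1=[CH:3][CH2:9][CH2:6][N:8]1C` place a methyl group on C5 and a second methyl group on N8, and the step leaves both in place.

As drawn, from left to right, this step is a 1,5-electrocyclisation of a C-vinyl azomethine ylide.

The reactant `[CH2:9]=[CH:3][C-:5](C)[N+:8](=[CH2:6])C` is an open chain with formal charges on two neighbouring atoms: C5 carries the negative charge and N8 the positive one. C5 bears three groups: the methyl group, N8, and the vinyl group made up of C3 and C9. N8 bears its methyl group, C5, and a double bond to C6. The two chain ends, C6 and C9, carry no substituent: each is a methylene end with two hydrogens. C3, between C5 and C9, has one hydrogen. The reacting atoms run along the chain in the sequence C6, N8, C5, C3, C9, and its two termini are the atoms that must be joined.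

One bond forms, C6-C9, between the two methylene ends, and no bond breaks outright. Three other bonds change in order. N8-C6 drops to a single bond. C3-C9 drops to a single bond. C5-C3 rises to a double bond.

The product `C[C:5]1=[CH:3][CH2:9][CH2:6][N:8]1C` holds a five-membered ring of four carbons and one nitrogen and carries no formal charge. In it C5 bears the methyl group and the double bond to C3, N8 bears its methyl group and three single bonds, and C6 and C9 are methylene groups joined to each other.

Barriers from the reactant at its lowest located minimum, in electronic energy, in the gas phase, on geometries optimised at B3LYP-D3(BJ)/def2-SVP.

This step's barrier reads 12.9 kcal/mol at B3LYP-D3(BJ)/def2-SVP and 13.6 kcal/mol at B3LYP-D3(BJ)/def2-TZVP, a move by +0.7 kcal/mol.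

That move has a median of +0.5 kcal/mol in its class (49 steps computed alike) and runs from +0.3 kcal/mol to +1.0 kcal/mol in eight of ten: this step lies inside that span.

A small median move, +0.5 kcal/mol: what counts on a next step of this class computed alike is the allowance, 0.5 kcal/mol around the barrier at B3LYP-D3(BJ)/def2-SVP with the median added: it held in eight of ten or more of these steps.

On this step itself 12.9 kcal/mol with the median added gives 13.4 kcal/mol, 0.2 kcal/mol from the 13.6 kcal/mol at B3LYP-D3(BJ)/def2-TZVP: within that allowance; with nothing added the two barriers lie 0.7 kcal/mol apart; this step is one of the 49 steps counted.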